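A: The forecaster saw the two drawn structures, the list of bonds that change, and the level and medium that were asked for. It saw no number of the calculation.

B: Then give me the structures before anything else.

A: The reactant is `C[C:2](N)([CH:7]=O)[CH:1]=[C:5]=N`, the product `[H]/N=[C:5]([CH:7]=O)\[CH:1]=[C:2](\C)N`. In the reactant C2 carries a methyl group, an amino group, the formyl carbon C7 and C1. C1 is doubly bonded to C5, and C5 is doubly bonded to nitrogen.

B: And what changes between the two pictures?

A: C2-C7 breaks and C5-C7 forms. In the drawn structures C2-C1 rises to a double bond and C5-C1 drops to a single bond. C2, C1, C5 and C7 make a ring of four atoms at the saddle point.

B: How did the forecaster argue from that?

A: The forecaster reasoned that C5 should accept the formyl group readily. It thought the amino group would support C2 as the bond to C7 loosens. The forecaster pictured a four-centred arrangement with strong charge separation. It expected a product stabilised by its conjugated chain, so the transition state should not be late. The forecaster concluded that the saddle point would be central. It expected the breaking bond to be stretched and the forming bond to be somewhat longer than that. The forecaster judged that the polar assistance should keep the barrier below that of an unassisted shift of this kind.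

B: Geometry next. What does the saddle point look like?

A: The calculation gives lengths of 2.03 Å for C5-C7 and 2.04 Å for C2-C7 at the transition state.

B: Lengths alone say nothing about bonding. What are the bond orders, and how are they defined?

A: For the definitions, bond orders are Wiberg bond orders in the IAO basis and charges are IAO charges, at B3LYP-D3(BJ)/def2-SVP on the data set's geometries. The calculation gives C5-C7 with a bond order of 0.37 at the transition state and C2-C7 with a bond order of 0.35. On how far each has come: C5-C7 has made 38% of its change in bond order, and C2-C7 has made 63% of its change in bond order.

B: And the average of the two?

A: By the calculation, on average the two forming and breaking bonds stand at 51% of their change in bond order.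

B: Was there the charge separation that was pictured?

A: The calculation puts C7 with a charge of 0.20 e and C2 with a charge of 0.10 e.

B: Now the energies. State the convention, please.

A: For the energies, barriers are counted from the reactant as the data set optimised it on its own; unless something else is named they are given in electronic energy, in the gas phase, at B3LYP-D3/TZVP. The energies are the RGD1 data set's own, at B3LYP-D3/TZVP; the set assigned the saddle point to this reaction with a trained classifier and reports no path followed from it at a DFT level; bond orders and charges are ours, at B3LYP-D3(BJ)/def2-SVP on the data set's geometries. The calculation gives a 58.3 kcal/mol barrier in electronic energy at B3LYP-D3/TZVP in the gas phase (above the reactant as the data set optimised it on its own).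

B: And the balance between the two sides?

A: The calculation gives a reaction energy of -20.6 kcal/mol in electronic energy at B3LYP-D3/TZVP in the gas phase (between the molecules of the two sides, each as the data set optimised it on its own). For the back reaction it gives a 78.9 kcal/mol reverse barrier in electronic energy at B3LYP-D3/TZVP in the gas phase (above the product as the data set optimised it on its own).

B: Then the guesses, one at a time. The breaking bond?

A: On that length, the blind forecast of 2.05 Å for C2-C7 at the transition state came out 0.01 Å too long, which counts as a hit.

B: The forming bond?

A: There, the forecast of 2.20 Å for C5-C7 came out 0.17 Å too long.

B: The position of the saddle point?

A: On the position, the blind forecast that the transition state would be central holds: the saddle point is central.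

B: And the height?

A: On the height, the blind forecast of 28.0 kcal/mol for the barrier in electronic energy at B3LYP-D3/TZVP in the gas phase (above the reactant as the data set optimised it on its own) came out 30.3 kcal/mol too low.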